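Frontier orbitals open the walk through `O=[C:5]=[C:8](F)F.CC[C:6]#[C:7]F>>CC[C:6]1=[C:7](F)[C:8](F)(F)[C:5]1=O`, in which partner A is `O=[C:5]=[C:8](F)F`, which bears C5 and C8, and partner B is `CC[C:6]#[C:7]F`, which bears C6 and C7. Partner A has the HOMO of partner A at -6.6 eV at B3LYP-D3(BJ)/def2-SVP and the LUMO of partner A at -2.8 eV at B3LYP-D3(BJ)/def2-SVP. Partner B has the HOMO of partner B at -7.2 eV at B3LYP-D3(BJ)/def2-SVP and the LUMO of partner B at 1.3 eV at B3LYP-D3(BJ)/def2-SVP. Which pairing of a filled orbital with an empty one lies closer? The gap from the HOMO of partner B to the LUMO of partner A at B3LYP-D3(BJ)/def2-SVP, 4.5 eV, is smaller than the gap from the HOMO of partner A to the LUMO of partner B at B3LYP-D3(BJ)/def2-SVP, 7.8 eV.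

The step drawn here, read from left to right, is a [2+2] cycloaddition of a ketene with an alkyne to a cyclobutenone.

What has to change in the structures? In partner A, C5 carries the oxygen and is double-bonded to C8, which carries two fluorines. In partner B, C6 carries the ethyl group and is triple-bonded to C7, which carries one fluorine. Two bonds form, C8-C7 and C5-C6. C8-C5 drops to a single bond, and C6-C7 goes from triple to double as drawn. The product is a four-membered ring. Do the two new bonds form at one pace, and which partner gives up electrons?

Take the electrons next. Charges are IAO charges and bond orders are Wiberg bond orders in the IAO basis, at B3LYP-D3(BJ)/def2-SVP. Partner B has given up 0.25 e of charge at the transition state, and partner A has taken up 0.25 e of charge at the transition state.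

How far apart are the reacting carbons at the saddle point? The optimised structure has lengths of 2.80 Å for C8-C7 and 1.91 Å for C5-C6 at the transition state, along with a single imaginary frequency of 282i cm-1. The finished ring carries a C8-C7 distance of 1.51 Å at the product end of the path and a C5-C6 distance of 1.49 Å.

How much of each new bond exists at that point? In the calculation, C8-C7 has covered 8% of the way to its product bond order at the transition state, and C5-C6 has covered 38% of the way to its product bond order. Over both bonds, the two forming bonds have made 23% of their change in bond order on average, and this is an early transition state.

Which of the two new bonds moves ahead along the path? Along the path C5-C6 changes before C8-C7, and the path runs in one stage. The motion across the saddle point tells the same thing in its own terms: of the stretching of the two forming bonds in the imaginary mode, C5-C6 makes up 92%.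

What does it cost to reach this shape? For the energies from here on, what follows is electronic energy at PBE0-D3(BJ)/def2-SVP on geometries from B3LYP-D3(BJ)/def2-SVP in the gas phase, with each barrier counted from the complex of the two partners, wherever nothing else is named. The saddle point demands 15.3 kcal/mol of electronic energy to distort partner A into its transition-state shape at B3LYP-D3(BJ)/def2-SVP in the gas phase. It also demands 4.6 kcal/mol of electronic energy to distort partner B into its transition-state shape at B3LYP-D3(BJ)/def2-SVP in the gas phase. Against these costs stands an electronic interaction energy of -16.1 kcal/mol between the two distorted partners at the transition state at B3LYP-D3(BJ)/def2-SVP in the gas phase.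

How high is the climb, then? The calculation gives a barrier of 6.0 kcal/mol in electronic energy above the complex of the two partners at PBE0-D3(BJ)/def2-SVP//B3LYP-D3(BJ)/def2-SVP in the gas phase.

And where does the step end? The ring closes with a -91.5 kcal/mol reaction energy in electronic energy between the minima at the two ends of the path at PBE0-D3(BJ)/def2-SVP//B3LYP-D3(BJ)/def2-SVP in the gas phase.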